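`CC(=O)[C:6]1=[C:9](Cl)[C@H:3]2CC[C@@H:5]1[C:1]2=[O:4]`

An acetyl group sits on C6 and a chlorine on C9, the two carbons of the ring double bond, in the step drawn as `CC(=O)[C:6]1=[C:9](Cl)[C@H:3]2CC[C@@H:5]1[C:1]2=[O:4]>>CC(=O)[C:6]1=[CH:5]CC[CH:3]=[C:9]1Cl.[C-:1]#[O+:4]`. C3 stands next to the chlorine-bearing C9, and C5 stands next to the acetyl-bearing C6. C3 and C5 carry one hydrogen each, on both sides of the arrow. They are linked to each other through two methylene groups, and both are bonded to C1, the carbon of a ketone whose oxygen is O4. The reactant is a six-membered carbon ring spanned by a one-carbon bridge, and that bridge is the ketone carbon.

The step drawn here, read from left to right, is a cheletropic loss of carbon monoxide from a cyclic ketone to a diene.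

Reading the two sides against each other, C3-C1 and C5-C1 break, and two bonds break in all. C1 leaves with O4 as carbon monoxide, and C1-O4 rises to a triple bond. In the ring that stays, C3-C9 rises to a double bond, C6-C5 rises to a double bond, and C9-C6 drops to a single bond. In the drawn diene, C6 and C9 are the two inner carbons, with the acetyl group and the chlorine still on them. The carbonyl group of the acetyl stays as drawn on both sides, and so do the two methylene groups.

That leaves several things open. Where on the path does the transition state lie? At what point is each of C3-C1 and C5-C1 half changed? How high is the barrier, and where does the product end stand against the reactant end?

To follow the atoms along the path, the numbers need their ground: energies are given in electronic energy at B3LYP-D3(BJ)/def2-SVP in the gas phase, unless something else is named, and a barrier is counted from the minimum at the reactant end of the path. Bond orders are Wiberg bond orders in the IAO basis.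

The place to look is the pair of bonds that tie the ketone carbon to the ring. 2% into the stretch of the path in which the bonds change, the electronic energy at B3LYP-D3(BJ)/def2-SVP in the gas phase stands at 9.0 kcal/mol above the minimum at the reactant end of the path; C3-C1 is 1.67 Å long (bond order 0.81), C5-C1 is 1.56 Å long (0.90).

Keep your eye on that same pair, and on the ketone carbon between them. Then, 51% into that stretch the energy stands at 35.6 kcal/mol; C3-C1 is 2.22 Å long (bond order 0.34), C5-C1 is 1.98 Å long (0.49). At 51% of that stretch the path is not yet at its end: the energy there lies 24.4 kcal/mol above the minimum at the product end of the path. The step as a whole comes with a reaction energy of 11.2 kcal/mol in electronic energy between the minima at the two ends of the path at B3LYP-D3(BJ)/def2-SVP in the gas phase.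

How does the path run from one end to the other? The path runs in one stage.

Where on it does the transition state lie? The transition state lies at 54% of the stretch of the path in which the bonds change, and judged by how far the bond changes have come, the transition state is central.

And the two bonds to C1: at what point of the stretch is each of them half changed? C3-C1 is half changed at 41% of the stretch of the path in which the bonds change, and C5-C1 is half changed at 53% of that stretch.

What remains is the height of the pass between the reactant and the diene with its carbon monoxide. In the calculation, the climb comes out as a barrier in electronic energy above the minimum at the reactant end of the path at B3LYP-D3(BJ)/def2-SVP in the gas phase that comes to 35.9 kcal/mol. Right beside it stands a barrier in electronic energy above the minimum at the reactant end of the path at ωB97M-V/def2-TZVP//B3LYP-D3(BJ)/def2-SVP in the gas phase that comes to 38.6 kcal/mol.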